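`O(c1[c:3]c(C)c(NC(C[C@H]2CC(c3ccc(OC)cc3)=NO2)=O)cc1C(C)C)C[CH:5]=[CH2:2]`

How close do C3 and C5 stand at the transition state of the step `O(c1[c:3]c(C)c(NC(C[C@H]2CC(c3ccc(OC)cc3)=NO2)=O)cc1C(C)C)C[CH:5]=[CH2:2]>>COc1ccc(C2=NO[C@@H](CC(Nc3c([c:3]4[C@H:5]([CH2:2])COc4c(C(C)C)c3)C)=O)C2)cc1`? In kind, the step is a five-membered ring closure by an aryl radical onto an allyl group. In the reactant, C3 is the ring carbon that carries the unpaired electron. One of its ring neighbours bears the ether oxygen of the allyl group, and the other bears a methyl group. The isopropyl group sits on the next ring carbon beyond the oxygen-bearing one, and the amide nitrogen sits on the next ring carbon beyond the methyl-bearing one. A methylene group links the oxygen to C5, which is doubly bonded to the terminal carbon C2. Across the arrow, one new bond appears, C5-C3, and none breaks. C2-C5 drops to a single bond, and in the product the unpaired electron stands on the methylene end C2, outside the new ring. What do these two bonds look like in each structure? The reactant has C2-C5 of length 1.32 Å at the path's reactant end. The computed saddle point shows C5-C3 of length 2.33 Å in the transition state and a C2-C5 distance of 1.34 Å at the transition state. The product has C5-C3 at 1.52 Å at the product end and a C2-C5 distance of 1.49 Å at the product end. How high is that saddle point, and where does the step finish? For the energies, the scale is gas-phase electronic energy, from the minimum at the start of the path. The neural network potential OrbMol v2 supplied structures and energies. The calculation gives the ring closure a barrier that comes to 4.3 kcal/mol. The computed step as a whole has a reaction energy that comes to -34.2 kcal/mol between the minima at either end. The barrier belongs to one starting conformer. The potential approximates ωB97M-V with def2-TZVPD.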